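What does it cost to close the new ring in this step? `C[C@@H]1CC[C@]2([C@H]3C[C@@H]4C[C@@H](C[C@H]2C4)C3)[N:6]1CCC[CH2:1][Br:7]>>C[C@@H]1CC[C@]2([C@H]3C[C@@H]4C[C@@H](C[C@H]2C4)C3)[N@@+:6]12CCC[CH2:1]2.[Br-:7]`

What happens here is a ring closure in which an amine displaces bromide from its own chain.

Which bonds change? N6-C1 forms and C1-Br7 breaks, so both changes meet at C1. That atom is a methylene carbon bearing Br7, and three further methylene carbons link it to N6. Besides this chain, N6 is bonded to a ring carbon carrying the methyl group and to the spiro carbon of the cage. The reactant has one five-membered ring beside the cage; the product has two. In the product the nitrogen bears a formal positive charge, and bromide stands apart as an anion.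

How long are these two bonds at the saddle point? In the reactant, the calculation returns a C1-Br7 separation of 1.95 Å at the reactant end of the path. The saddle point shows lengths of 2.03 Å for N6-C1 and 2.51 Å for C1-Br7 in the transition state. The product has N6-C1 measuring 1.51 Å at the product end of the path.

GFN2-xTB yielded the Wiberg bond orders. What bond order do the two bonds have at the transition state? The transition state carries a bond order of 0.35 for N6-C1 at the saddle, beside a bond order of 0.53 for C1-Br7.

Now the energy: how high is the saddle point? The neural network potential OrbMol v2 produced both energies and geometries. Throughout, barriers start from the minimum at the start of the path, as gas-phase electronic energy, unless noted. This step has a barrier that comes to 32.3 kcal/mol. The barrier rests on a single initial conformer.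

And where does the step finish, once bromide has left C1? The calculation returns a reaction energy that comes to 8.6 kcal/mol from the first minimum to the last, the products lying together as an ion pair. The potential was trained to match ωB97M-V/def2-TZVPD. The reaction energy is uphill only because nothing solvates the ions in the gas phase: in a polar solvent such a ring closure runs downhill, to the ammonium salt.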